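Student: What happens in this step, `COC(=O)[N-:3][N+:7](C)=[CH2:1].CO[C:9]#[CH:2]>>COC(=O)[N:3]1[N:7](C)[CH2:1][C:9](OC)=[CH:2]1`, and how far does its barrier depend on the way it is calculated?

Tutor: Start with the groups on the reacting atoms. In `[CH2:1]=[N+:7](C)[N-:3]C(=O)OC`, N3 carries the formal negative charge and a methoxycarbonyl group. Its neighbour N7 carries the formal positive charge and a methyl group, and C1 is a methylene carbon joined to N7 by a double bond. In `[CH:2]#[C:9]OC`, C9 bears a methoxy group and C2 bears a hydrogen, with a triple bond between these two carbons. The step drawn here, read from left to right, is a 1,3-dipolar cycloaddition of an azomethine imine to an alkyne. Two bonds form: C1-C9 joins the methylene carbon to the alkyne carbon that bears the methoxy group, and N3-C2 joins the nitrogen that bears the methoxycarbonyl group to the alkyne carbon that bears the hydrogen. C1-N7 drops to a single bond, and C9-C2 is a double bond in the product. The product `COC(=O)N1C=C(OC)CN1C` holds a new five-membered ring, and neither of its nitrogens bears a formal charge. Geometries from B3LYP-D3(BJ)/def2-SVP; on them electronic energies in the gas phase, barriers from the separated molecules. This step's barrier is 12.0 kcal/mol at B3LYP/def2-SVP and 4.8 kcal/mol at B3LYP-D3(BJ)/def2-SVP: it moves by -7.2 kcal/mol. That move has a median of -8.6 kcal/mol in its class (392 steps computed alike) and runs from -10.1 kcal/mol to -7.3 kcal/mol in eight of ten: this step lies over the upper end of that span. On a next step computed alike the B3LYP/def2-SVP barrier and the class's median together estimate the barrier that B3LYP-D3(BJ)/def2-SVP would give, allowance 1.5 kcal/mol: of the steps counted, eight of ten or more bear that out. This step's own barriers, 12.0 kcal/mol at B3LYP/def2-SVP and 4.8 kcal/mol at B3LYP-D3(BJ)/def2-SVP, differ by 7.2 kcal/mol; once the median is added the distance is 1.4 kcal/mol (the sum: 3.4 kcal/mol): within the allowance; that allowance is the span's longer side from the median: a step can lie beyond the end nearer the median and within the allowance. This step is one of the 392 steps counted.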